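`c1cc([C@:5]23[CH:8]=[CH:7][C@H:11]([CH:3]=[CH:1]2)[CH2:2][CH2:10]3)ccn1`

The bridgehead C5 carries a pyridyl ring and is bonded to C8, C1 and C10. The other bridgehead, C11, carries a hydrogen and is bonded to C7, C3 and C2. Three bridges join these two carbons: the double bonds C8-C7 and C3-C1, and the saturated pair C2 and C10.

The step as drawn is `c1cc([C@:5]23[CH:8]=[CH:7][C@H:11]([CH:3]=[CH:1]2)[CH2:2][CH2:10]3)ccn1>>c1cc(-[c:5]2[cH:8][cH:7][cH:11][cH:3][cH:1]2)ccn1.[CH2:2]=[CH2:10]`. As drawn, from left to right, this step is a retro-Diels-Alder loss of an alkene from a bicyclooctadiene to an arene. Two bonds break, C5-C10 and C11-C2, and C2-C10 rises to a double bond in ethylene. The six carbons C5, C8, C7, C11, C3 and C1 end up as a benzene ring bearing the pyridyl group.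

How high should the climb be? The forecaster reasoned that breaking two carbon-carbon single bonds would cost a great deal. The forecaster expected the new benzene ring to be felt already at the saddle point, and it reasoned that this would lower the barrier. The forecaster judged that the pyridyl group on C5 would have a small effect.

Where should the step end up? The forecaster reasoned that two single bonds would be traded for one pi bond and the stabilisation of a new benzene ring. It expected the step to come out clearly downhill in electronic energy.

Now the climb itself. Barriers are counted from the reactant at its lowest located minimum; unless something else is named they are given in electronic energy, in the gas phase, at ωB97M-V/def2-TZVP//B3LYP-D3(BJ)/def2-SVP. For this saddle point the calculation gives a barrier of 33.8 kcal/mol in electronic energy above the reactant at its lowest located minimum at ωB97M-V/def2-TZVP//B3LYP-D3(BJ)/def2-SVP in the gas phase. The blind forecast of 36.0 kcal/mol for the barrier in electronic energy above the reactant at its lowest located minimum at ωB97M-V/def2-TZVP//B3LYP-D3(BJ)/def2-SVP in the gas phase lies 2.2 kcal/mol over the calculated value.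

What happens to that number with other kinds of energy? Zero-point energy is the first correction, and it leaves a barrier of 31.3 kcal/mol in electronic energy with zero-point energy above the reactant at its lowest located minimum at ωB97M-V/def2-TZVP//B3LYP-D3(BJ)/def2-SVP in the gas phase. The enthalpy of activation is the heat content of the saddle point minus that of the reactant, with vibrational energy included. On that scale the saddle point has a barrier of 31.7 kcal/mol in enthalpy above the reactant at its lowest located minimum at ωB97M-V/def2-TZVP//B3LYP-D3(BJ)/def2-SVP in the gas phase. Free energy comes next, with a barrier of 30.9 kcal/mol in free energy (harmonic, 1 atm) above the reactant at its lowest located minimum at ωB97M-V/def2-TZVP//B3LYP-D3(BJ)/def2-SVP in the gas phase. Grimme's treatment of the low modes gives a barrier of 31.0 kcal/mol in free energy (low modes after Grimme, 1 atm) above the reactant at its lowest located minimum at ωB97M-V/def2-TZVP//B3LYP-D3(BJ)/def2-SVP in the gas phase. Changing the standard state gives a barrier of 30.9 kcal/mol in free energy (harmonic, 1 M) above the reactant at its lowest located minimum at ωB97M-V/def2-TZVP//B3LYP-D3(BJ)/def2-SVP in the gas phase, and for Grimme's treatment a barrier of 31.0 kcal/mol in free energy (low modes after Grimme, 1 M) above the reactant at its lowest located minimum at ωB97M-V/def2-TZVP//B3LYP-D3(BJ)/def2-SVP in the gas phase.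

What do other levels make of the same geometries? Across the series, the barrier in electronic energy above the reactant at its lowest located minimum in the gas phase, always with the saddle point and the minima on both sides as optimised at B3LYP-D3(BJ)/def2-SVP, comes to 26.4 kcal/mol at B3LYP-D3(BJ)/def2-SVP, 27.0 kcal/mol at B3LYP/6-31G(d), 32.6 kcal/mol at M06-2X/6-31G(d), 35.5 kcal/mol at ωB97X-D/def2-SVP and 33.8 kcal/mol at ωB97M-V/def2-TZVP. Each can be set against the level that made the geometries. In the first comparison, set against B3LYP-D3(BJ)/def2-SVP, B3LYP/6-31G(d)//B3LYP-D3(BJ)/def2-SVP moves the barrier, counted from the reactant at its lowest located minimum, by 0.6 kcal/mol, which counts as about the same, both in electronic energy in the gas phase. In the next, set against B3LYP-D3(BJ)/def2-SVP, M06-2X/6-31G(d)//B3LYP-D3(BJ)/def2-SVP raises the barrier, counted from the reactant at its lowest located minimum, by 6.2 kcal/mol, both in electronic energy in the gas phase. In the last, set against B3LYP-D3(BJ)/def2-SVP, ωB97X-D/def2-SVP//B3LYP-D3(BJ)/def2-SVP raises the barrier, counted from the reactant at its lowest located minimum, by 9.1 kcal/mol, both in electronic energy in the gas phase.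

Where does the step lead? The path closes with a reaction energy of -6.0 kcal/mol in electronic energy between the minima at the two ends of the path at ωB97M-V/def2-TZVP//B3LYP-D3(BJ)/def2-SVP in the gas phase. Its ends also carry a reaction energy of -12.0 kcal/mol in electronic energy between the minima at the two ends of the path at B3LYP-D3(BJ)/def2-SVP in the gas phase. The step further has a reaction energy of -1.6 kcal/mol in electronic energy between the separate, relaxed molecules of the two sides at ωB97M-V/def2-TZVP//B3LYP-D3(BJ)/def2-SVP in the gas phase. The blind forecast of -13.0 kcal/mol for the reaction energy in electronic energy between the separate, relaxed molecules of the two sides at ωB97M-V/def2-TZVP//B3LYP-D3(BJ)/def2-SVP in the gas phase lies 11.4 kcal/mol under the calculated value.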